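The forecaster had only the drawn structures, the list of bonds that change, and the method to be used. It had no energy, no optimised geometry, no bond order and no charge. The whole reaction as drawn is `C[C-:6]=[NH2+:7].C=CC(N)N=[CH2:3]>>C=CC(N)/N=[CH:3]/[CH:6](C)[NH2:7]`.

Who are the two molecules? Partner A is `C[C-:6]=[NH2+:7]`, which bears C6 and N7, and partner B is `C=CC(N)N=[CH2:3]`, which bears C3 and H3. In the drawing C6 carries a formal negative charge and a methyl group, and N7 next to it carries a formal positive charge. C3 is the unsubstituted carbon end of a carbon-nitrogen double bond and holds H3. In the product, `C=CC(N)/N=C/C(C)N`, no formal charge is left.

What has to happen can be read off the drawings. C6-C3 forms and C6-H3 forms, while C3-H3 breaks. C3, H3 and C6 make up the three-membered ring at the transition state, and N7 stands outside it.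

How high would the barrier be? The forecaster reasoned that cancelling both formal charges and saturating C6 should release much energy. It thought that this should keep the transition state from being late. The forecaster argued that a hydrogen bridging two carbons would force the three atoms into a tight triangle. It reasoned that the orbitals on C6 would have to serve both the new bond to C3 and the uptake of H3. A costly climb was therefore expected in spite of the gain in energy.

What geometry did it picture? The forecaster pictured C6-C3 as long, since the bridging hydrogen would sit between the two carbons. It expected C6-H3 to lie roughly midway between a bonded and a nonbonded distance. The forecaster concluded that a transition state with both coordinates near their midpoints should be called central.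

Now to the calculation, beginning with the hydrogen. In the optimised saddle point one finds C6-H3 measuring 1.21 Å at the transition state, against C6-H3 measuring 1.11 Å at the product end of the path. The blind forecast of 1.50 Å for C6-H3 at the transition state came out 0.29 Å too long. The bond that H3 is leaving appears as C3-H3 measuring 1.54 Å, and it began as C3-H3 measuring 1.10 Å at the reactant end of the path.

Where are the two carbons at that moment? The saddle point has C6-C3 measuring 2.40 Å at the transition state, and the finished bond is C6-C3 measuring 1.52 Å at the product end of the path. For this distance, the blind forecast of 2.05 Å for C6-C3 at the transition state came out 0.35 Å too short.

How far has each bond come? A word on terms: by bond order is meant the Wiberg bond order in the IAO basis, by charge the IAO charge, at B3LYP-D3(BJ)/def2-SVP. On that scale C6-H3 has covered 71% of the way to its product bond order at the transition state, and C3-H3 has covered 70% of the way to its product bond order. For the carbon-carbon bond, C6-C3 has covered 38% of the way to its product bond order. Accordingly, C6-H3 is further along than C6-C3 at the transition state, and along the path C6-H3 changes before C6-C3. The bond outside the ring appears as C6-N7 with a bond order of 1.43 at the transition state.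

How is the transition state placed as a whole? The three forming and breaking bonds have made 60% of their change in bond order on average. The path has a single stage. As to its position, the blind forecast that the transition state would be central holds: this is a central transition state.

Does charge pass between the two molecules? In the computed structure partner A has given up 0.08 e of charge at the transition state. The atom C6 goes from C6 with a charge of -0.18 e at the reactant end of the path to C6 with a charge of -0.06 e at the transition state.

What remains is the energy. The convention is this: barriers are counted from the complex of the two partners; unless something else is named they are given in electronic energy, in the gas phase, at ωB97M-V/def2-TZVP//B3LYP-D3(BJ)/def2-SVP. From one end of the path to the other the calculation gives a -50.3 kcal/mol reaction energy in electronic energy between the minima at the two ends of the path at ωB97M-V/def2-TZVP//B3LYP-D3(BJ)/def2-SVP in the gas phase. The climb to the saddle point comes out as a barrier of 31.0 kcal/mol in electronic energy above the complex of the two partners at ωB97M-V/def2-TZVP//B3LYP-D3(BJ)/def2-SVP in the gas phase. The blind forecast of 38.0 kcal/mol for the barrier in electronic energy above the complex of the two partners at ωB97M-V/def2-TZVP//B3LYP-D3(BJ)/def2-SVP in the gas phase came out 7.0 kcal/mol too high.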